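`C[O:5][CH2:3][CH3:4]`

Two groups sit on the oxygen O5 of ethyl methyl ether, `[CH3:4][CH2:3][O:5]C`: an unlabelled methyl group and an ethyl group. The ethyl group is joined to O5 through the methylene carbon C3, which is bonded to O5, to the methyl carbon C4, to H3 and to one further hydrogen. C4 bears three hydrogens, and C3 is its sole carbon neighbour. The reactant is an open chain with no ring and no formal charge, and the reacting atoms carry these carbon groups and hydrogens alone. This step is drawn as `C[O:5][CH2:3][CH3:4]>>C[O+:5]=[CH-:3].[CH4:4]`. By its class are meant the steps of two public data sets, computed anew, that share its pattern of bonds formed, broken and changed in order between the same elements.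

Four named atoms take part: C3, C4, H3 and O5. H3 changes partner: C3-H3 breaks and C4-H3 forms. C4-C3 breaks in the same step, which parts the ethyl group between its two carbons. Of the four bonds at C3 in the reactant, two are therefore lost: those to H3 and to C4. C3-O5 rises to a double bond. The methyl group on O5 and the further hydrogen on C3 keep their bonds, and so do the three hydrogens on C4. At the saddle point, three of the named atoms, C3, C4 and H3, form a ring, and C3-O5 lies outside it. The products are two separate molecules. C4 ends up in methane, `C`, with four hydrogens. In `[CH-:3]=[O+:5]C` the new feature is the double bond between C3 and O5, with a formal positive charge on O5, while C3 bears a formal negative charge and one hydrogen.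

Counted from the minimum at the reactant end of the path: electronic energies, gas phase, geometries from B3LYP-D3(BJ)/def2-SVP throughout. At B3LYP/def2-SVP this step's barrier is 83.4 kcal/mol, at B3LYP-D3(BJ)/def2-SVP 83.5 kcal/mol: a move by +0.1 kcal/mol. Its class, 223 steps computed alike, has a median of -0.3 kcal/mol for that change, with eight of ten from -0.6 kcal/mol to +0.2 kcal/mol: this step lies inside that span. Between B3LYP/def2-SVP and B3LYP-D3(BJ)/def2-SVP the class's median move is small, -0.3 kcal/mol: on a next step of this class computed alike it is the allowance that counts: 0.5 kcal/mol around the barrier at B3LYP/def2-SVP with the median added, as in eight of ten or more of these steps. This step's own sum, 83.1 kcal/mol, misses its barrier at B3LYP-D3(BJ)/def2-SVP by 0.4 kcal/mol: within the allowance; with nothing added the two barriers lie 0.1 kcal/mol apart; this step is itself among the 223 steps counted.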